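Which bonds have to be made and broken in `O=[N+]([O-])c1ccc([C:5]#[N+:8][O-:9])cc1.COC(=O)[C:3]#[C:6]C(F)(F)F>>COC(=O)[c:3]1[c:5](-c2ccc([N+](=O)[O-])cc2)[n:8][o:9][c:6]1C(F)(F)F`: C5-C3 and O9-C6 alone, and what sits at those atoms?

The step drawn here, read from left to right, is a 1,3-dipolar cycloaddition of a nitrile oxide to an alkyne.

Two bonds form, C5-C3 and O9-C6, and no drawn link between two atoms is broken outright. The molecule with the nitro group is the nitrile oxide: C5 is joined by a triple bond to N8, N8 carries a formal positive charge, and N8 is joined to O9, which carries a formal negative charge. C5 also carries a benzene ring, and the nitro group stands para to C5 on that ring. The other molecule is the alkyne, in which C3 and C6 are joined by a triple bond. C3 carries the methyl ester group, attached through its carbonyl carbon, and C6 carries the trifluoromethyl group. The drawing pairs the ends in one way: the carbon bearing the benzene ring bonds to the ester-bearing carbon, and the oxygen bonds to the carbon bearing the trifluoromethyl group. In the product, C3, C5, N8, O9 and C6 make up a ring of five atoms. C5-N8 is drawn there as a double bond, and so is C3-C6, each of them a triple bond in its reactant. N8 and O9 carry no formal charge in the product.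

The structures are the gas-phase ones throughout, and a solvent model is laid on them in single-point calculations; barriers are told in electronic energy, at B3LYP-D3(BJ)/def2-SVP; the zero of every barrier is the separated molecules. This step has a barrier of 5.0 kcal/mol in the gas phase and one of 5.7 kcal/mol in a conductor-like polarizable continuum model of toluene; the shift with the change of medium is +0.7 kcal/mol. Taking the 285 counted steps of the class together, the same change of medium shifts the barrier by +1.1 kcal/mol in the median, and by +0.6 kcal/mol to +1.6 kcal/mol in eight of ten; this step is one of the counted; it lies within that span. Where a further step of this class comes in, the estimate of the barrier in the conductor-like model of toluene is the value in the gas phase plus 1.1 kcal/mol; that estimate has a margin of 0.5 kcal/mol, the farthest that the span runs from its median; what the margin covers is the shift's spread among the counted steps, not a model's error. With this step's own numbers the rule reads 5.0 kcal/mol plus 1.1 kcal/mol, or 6.1 kcal/mol, beside 5.7 kcal/mol computed in the conductor-like model of toluene; the gap, 0.4 kcal/mol, lies inside the margin; the barrier in the gas phase, left as it is, lies 0.7 kcal/mol from the value computed in the conductor-like model of toluene.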